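`C[C:4](O[N:9](C)[C:8]#N)=[O:3]`

C4 is a carbonyl carbon: it carries a methyl group, a double bond to O3, and the oxygen that links it to N9. N9 has three neighbours: that linking oxygen, a methyl group and C8, the carbon of a cyano group. One oxygen atom separates C4 from N9, and three atoms separate O3 from C8 along the chain through C4, the linking oxygen and N9. The reaction as drawn is `C[C:4](O[N:9](C)[C:8]#N)=[O:3]>>C[C@:4]1([O:3][C:8]#N)O[N:9]1C`. A class means here the same pattern of bonds that form, break or change their order, between the same elements; its members are steps of two public data sets, computed anew. Four bonds among the labelled atoms change in this step. The N9-C4 bond forms, joining the two atoms that flank the linking oxygen. The C8-O3 bond forms, so the cyano group comes to stand on the former carbonyl oxygen. The N9-C8 bond breaks, which detaches the cyano group from N9. The C4-O3 bond drops to a single bond. The linking oxygen keeps its bonds to C4 and to N9, both methyl groups stay on their atoms, and the triple bond of the cyano group stays as drawn. At the saddle point the reacting atoms form a ring of four atoms: C4, O3, C8 and N9. The product holds a new three-membered ring of C4, N9 and the linking oxygen. Outside that ring, C4 bears its methyl group and O3, which now carries the cyano group, and N9 bears its methyl group. C4 has four different substituents and is drawn with a defined configuration. Counted from the minimum at the reactant end of the path: electronic energies, gas phase, geometries from B3LYP-D3(BJ)/def2-SVP throughout. This step's barrier is 76.7 kcal/mol at B3LYP/def2-SVP and 75.8 kcal/mol at B3LYP-D3(BJ)/def2-SVP: it moves by -0.9 kcal/mol. Its class, 96 steps computed alike, has a median of -0.3 kcal/mol for that change, with eight of ten from -1.0 kcal/mol to +0.2 kcal/mol: this step lies inside that span. A small median move, -0.3 kcal/mol: what counts on a next step of this class computed alike is the allowance, 0.7 kcal/mol around the barrier at B3LYP/def2-SVP with the median added: it held in eight of ten or more of these steps. For this step the sum is 76.4 kcal/mol and the barrier at B3LYP-D3(BJ)/def2-SVP 75.8 kcal/mol: 0.6 kcal/mol apart, within the allowance; without the median added the miss is 0.9 kcal/mol; this step is one of the 96 steps counted.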